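`[H]/N=C/[N+:5](N)([O-:2])[C:4](N)=O`

Before any number is trusted, it has to be clear what is being asked of the molecule. The bonds change inside a ring of three atoms: C4, O2 and N5. In the reactant `[H]/N=C/[N+:5](N)([O-:2])[C:4](N)=O` the nitrogen N5 carries a formal positive charge and four substituents: the oxide oxygen O2 with its formal negative charge, an amino group, the carbon of the imine arm, and C4, the carbonyl carbon of the carbamoyl group. In the product `[H]/N=C/[N:5](N)[O:2][C:4](N)=O` the same carbamoyl carbon is attached to O2, N5 has three substituents, and both formal charges are gone. Reading one drawing against the other, two changes are needed. C4-O2 forms. N5-C4 breaks. The link between N5 and O2 is drawn single on both sides and closes the triangle, so the carbamoyl group moves from one atom to its direct neighbour.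

What has to be known? How high is the climb? Where on the path does the transition state lie? Do the two bonds change in one stage or in several? And where do the atoms stand at chosen places along the way?

Two conventions come ahead of any figure. On the energies, barriers are counted from the minimum at the reactant end of the path; unless something else is named they are given in electronic energy, in the gas phase, at B3LYP-D3(BJ)/def2-SVP. On the bonds, bond orders are Wiberg bond orders in the IAO basis.

Start near the reactant end and look at the gap between the oxide oxygen and the carbonyl carbon, and at the bond that still ties this carbon to nitrogen. The calculation gives that at 4% of the stretch of the path in which the bonds change the electronic energy at B3LYP-D3(BJ)/def2-SVP in the gas phase is 9.5 kcal/mol above the minimum at the reactant end of the path, with C4-O2 at 1.99 Å (bond order 0.17), N5-C4 at 1.54 Å (0.76).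

The next thing to ask about is the top of the path, since a sceptic wants the saddle point located and not merely assumed. According to the calculation, the transition state lies at 30% of the stretch of the path in which the bonds change. Weighed by the bonds themselves, judged by how far the bond changes have come, the transition state is early. For the height of that point the calculation gives a barrier of 15.8 kcal/mol in electronic energy above the minimum at the reactant end of the path at B3LYP-D3(BJ)/def2-SVP in the gas phase. Does one method alone deserve belief? On the same geometry the second method gives a barrier of 15.8 kcal/mol in electronic energy above the minimum at the reactant end of the path at ωB97M-V/def2-TZVP//B3LYP-D3(BJ)/def2-SVP in the gas phase.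

Now the question of sequence. How is the change of each bond spread over the path? For the oxygen side the calculation finds that C4-O2 is half changed at 38% of the stretch of the path in which the bonds change. For the nitrogen side it finds that N5-C4 is half changed at 46% of that stretch. As for the shape of the whole event, along the path the bonds change in one stage.

What remains is a look beyond the saddle point, at the same two distances in the triangle and at the energy that goes with them. There the calculation gives that at 51% of the stretch of the path in which the bonds change the electronic energy at B3LYP-D3(BJ)/def2-SVP in the gas phase is 9.5 kcal/mol above the minimum at the reactant end of the path, with C4-O2 at 1.57 Å (bond order 0.66), N5-C4 at 1.75 Å (0.34).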